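Study note on one step, drawing first: `C[S:2][O:3][C@H:5](C1CCC1)[C:7]#[CH:4]>>C[S@:2]([CH:4]=[C:7]=[CH:5]C1CCC1)=[O:3]`.

On seeing the structures, the forecaster pictured sulfur attacking the terminal alkyne carbon C4 while C5-O3 loosened. The forecaster pictured the triple bond sliding over into the cumulated double bonds of the allene.

As drawn, from left to right, this step is a [2,3]-sigmatropic rearrangement of a propargylic sulfenate to an allenyl sulfoxide.

Before going on, I want the drawing straight. On the left, S2 carries the methyl group and is bonded to O3. O3 is bonded to C5, and C5 carries one hydrogen, a ring of four carbons and the alkyne carbon C7. C4 is the alkyne end and bears one hydrogen. On the right, S2 still carries the methyl group, now with a bond to C4 and a double bond to O3, and C4, C7 and C5 make up the allene. So C4-S2 forms and C5-O3 breaks. C4-C7 is drawn triple on the left and double on the right. C7-C5 is drawn single, then double, and O3-S2 is drawn single, then double. The methyl group and the ring of four carbons change none of their bonds in the drawing. The drawing also marks a stereocentre at C5 on the left and one at S2 on the right.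

Back to the forecast. The forecaster argued that a weak oxygen-sulfur single bond would be traded for a strong sulfur-oxygen double bond. The forecaster reasoned that sulfur would also gain a bond to carbon. The product should then lie well below the reactant, even with the carbon-oxygen bond sacrificed. A clearly exothermic step of this kind should have a transition state that leans toward the reactant side. The forecaster concluded that the transition state would be early. The carbon-oxygen bond would be stretched only moderately at that point, and the new carbon-sulfur bond would still be long. Sulfur was thought to be soft and polarisable, so it should begin bonding at long distance. The forecaster judged that this would favour an early arrangement as well. The cyclobutyl group was thought to stabilise partial positive character at C5 weakly as the oxygen departed. That should lower the barrier slightly. The forecaster concluded with one figure for the barrier and one distance for each of the two bonds that form or break.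

Now the calculation. What follows is electronic energy at ωB97M-V/def2-TZVP on geometries from B3LYP-D3(BJ)/def2-SVP in the gas phase, with each barrier counted from the minimum at the reactant end of the path, wherever nothing else is named. Over the whole route, the path has a single stage. For the overall step the calculation puts a reaction energy of -2.5 kcal/mol between the minima at the two ends of the path, in electronic energy at ωB97M-V/def2-TZVP//B3LYP-D3(BJ)/def2-SVP in the gas phase. At this level, and between these minima, the step is less exothermic than the forecaster expected.

How high is the climb? It comes out as a 23.0 kcal/mol barrier above the minimum at the reactant end of the path, in electronic energy at ωB97M-V/def2-TZVP//B3LYP-D3(BJ)/def2-SVP in the gas phase. The blind forecast of 22.0 kcal/mol for the barrier in electronic energy above the minimum at the reactant end of the path at ωB97M-V/def2-TZVP//B3LYP-D3(BJ)/def2-SVP in the gas phase came out 1.0 kcal/mol too low, which counts as a hit.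

Next, the saddle point itself. The reacting atoms S2, O3, C5, C7 and C4 form a ring of five atoms there. The new bond to sulfur has a C4-S2 distance of 1.85 Å at the product end of the path, set against a C4-S2 distance of 2.38 Å at the transition state. The forecast of 2.45 Å for C4-S2 came out 0.07 Å too long, which counts as a hit.

On the side of the bond that breaks, the optimised structures have a C5-O3 distance of 1.43 Å at the reactant end of the path, set against a C5-O3 distance of 1.91 Å at the transition state. The forecast of 1.95 Å for C5-O3 came out 0.04 Å too long, which counts as a hit.

Distances alone leave open how far each bond has come, so bond orders and charges are the next thing to note. Charges are IAO charges and bond orders are Wiberg bond orders in the IAO basis, at B3LYP-D3(BJ)/def2-SVP. The two bonds that form and break stand at C4-S2 with a bond order of 0.36 at the transition state and C5-O3 with a bond order of 0.46. The three bonds of the ring that stay bonded throughout read C7-C5 with a bond order of 1.36, O3-S2 with a bond order of 1.12 and C4-C7 with a bond order of 2.42.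

What about the charges on the sulfur and oxygen pair? The calculation has S2 with a charge of 0.32 e at the reactant end of the path, beside S2 with a charge of 0.66 e at the transition state. For the oxygen it has O3 with a charge of -0.50 e at the reactant end of the path, beside O3 with a charge of -0.66 e at the transition state.

How far along the path is this point? C4-S2 has covered 44% of the way to its product bond order, and C5-O3 has covered 52% of the way to its product bond order. The two forming and breaking bonds have made 48% of their change in bond order on average, with a synchronicity of 0.92 at the transition state. The blind forecast that the transition state would be early does not hold: the saddle point is central.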